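What does "the barrier" mean for the one saddle point of the step drawn below?

The step as drawn is `C(COC)C[N:7]1C[C@H]2[C@@H]([C@H]2C1)NC(c1nc(C(C)C)n2c1cccc2)=O.[Br:2][CH2:3]C=C>>C=C[CH2:3][N@@+:7]1(CCCOC)C[C@@H]2[C@H](C1)[C@H]2NC(=O)c1nc(C(C)C)n2ccccc12.[Br-:2]`. N7 is a ring nitrogen bonded to two ring methylene groups and to a three-carbon chain that ends in a methoxy group. That five-membered ring is fused to a three-membered ring, which bears the amide nitrogen. C3 is a methylene carbon that carries Br2 and has the vinyl group next to it. Between the two sides N7-C3 forms and C3-Br2 breaks. In the product N7 carries four carbons and a formal positive charge, and Br2 is bromide. In kind, the step is a halide displacement at carbon by a tertiary amine.

How high is the barrier of this step, in which kind of energy, and from which zero?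

Energies below carry the setting: gas-phase electronic energy, with barriers measured from the isolated molecules, where nothing else is named. Both geometries and energies were obtained with the neural network potential OrbMol v2. In this setting this step has a barrier of 19.1 kcal/mol in electronic energy above the separate molecules. One initial conformer underlies the barrier.

The next kind of energy here is free energy, with a special treatment of soft vibrations. The treatment of low modes after Grimme gives each vibration an entropy between that of a harmonic oscillator and that of a free rotor, the softer the vibration the closer to the rotor, while zero-point energy and enthalpy stay harmonic. What does the barrier become in this kind of energy? The step has a barrier of 33.8 kcal/mol in free energy (low modes treated after Grimme, 1 atm and 298 K) above the isolated molecules. On the scale of free energy, the barrier counted from the isolated molecules stands 14.7 kcal/mol above its value in electronic energy.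

The zero is the remaining question: the two molecules apart, or the two partners lying together? For the partners lying together, this step has a barrier of 24.4 kcal/mol in electronic energy above the two partners' complex. From the complex of both partners the electronic barrier is 5.3 kcal/mol higher than from the isolated molecules. In free energy, the same saddle point has a barrier of 26.5 kcal/mol in free energy above the complex of the two partners. The potential was trained to match ωB97M-V/def2-TZVPD.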